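Follow the step `Fc1ccccc1[N:3]1[C:8](c2ccccc2)=[CH:7][C:2](=[O:5])[C:10]1=[O:9]>>Fc1ccccc1/[N:3]=[C:8](\c1ccccc1)[CH:7]=[C:2]=[O:5].[C-:10]#[O+:9]` from the reactant end to the product end, and say how high its barrier lies.

The reactant `[O:5]=[C:2]1[CH:7]=[C:8](c2ccccc2)[N:3](c2ccccc2F)[C:10]1=[O:9]` is a five-membered ring. N3 carries a fluorophenyl group and C8 a phenyl group. C7, between C8 and C2, carries one hydrogen. C2 and C10 are neighbouring carbonyl carbons, C2 with O5 and C10 with O9, and C10 is also bonded to N3. The bonds N3-C10 and C10-C2 break. C10 leaves with O9 as `[C-]#[O+]`, and `[O:5]=[C:2]=[CH:7]/[C:8](=[N:3]/c1ccccc1F)c1ccccc1` remains. N3-C8 rises to a double bond, C2-C7 rises to a double bond, C10-O9 rises to a triple bond and C7-C8 drops to a single bond. As drawn, from left to right, this step is a loss of carbon monoxide from a pyrrole-2,3-dione to an imidoylketene.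

From these structures one would expect C10-C2 to break first, because two carbonyl carbons should make a weak linkage. The forecaster reasoned that neither carbon would have a lone pair to donate into the other. The forecaster argued that N3-C10 would be an amide bond stiffened by donation from the nitrogen lone pair. It expected N3-C10 to rupture afterwards, as the lone pair on N3 swung into the new double bond to C8. The carbon monoxide fragment should pivot away while still held by N3. The forecaster concluded that such uneven breaking would make the path run in two stages through a single saddle point. The transition state should sit near the middle of the path. The phenyl group on C8 and the conjugation across C7 and C2 should stabilise the developing ketene and imine, which would lower the cost of the ring opening.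

What follows is electronic energy at B3LYP-D3(BJ)/def2-SVP in the gas phase wherever nothing else is named, with each barrier counted from the minimum at the reactant end of the path. By bond order is meant the Wiberg bond order in the IAO basis.

At C10, the bonds to look at are N3-C10 and C10-C2: 24% into the stretch of the path in which the bonds change, the electronic energy at B3LYP-D3(BJ)/def2-SVP in the gas phase stands at 27.0 kcal/mol above the minimum at the reactant end of the path; N3-C10 is 1.71 Å long (bond order 0.72), C10-C2 is 1.86 Å long (0.66).

Where does the transition state lie along the path? The transition state comes at 55% of the stretch of the path in which the bonds change. The blind forecast that the transition state would be central does not hold: judged by how far the bond changes have come at the transition state, 73% on average (under 40% early, over 60% late), the transition state is late; the per cent of the stretch says where it lies on the way, which is another measure.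

Do N3-C10 and C10-C2 change together or one after the other? The blind forecast that C10-C2 would change before N3-C10 along the path stays open: the calculation does not settle it. As for the shape of the path, the forecast that the path would run in two stages does not hold: the path runs in one stage.

For the height of the saddle point, the calculation gives a 39.7 kcal/mol barrier in electronic energy above the minimum at the reactant end of the path at ωB97M-V/def2-TZVP//B3LYP-D3(BJ)/def2-SVP in the gas phase, and beside it a 40.6 kcal/mol barrier in electronic energy above the minimum at the reactant end of the path at B3LYP-D3(BJ)/def2-SVP in the gas phase. The blind forecast of 32.0 kcal/mol for the barrier in electronic energy above the minimum at the reactant end of the path at B3LYP-D3(BJ)/def2-SVP in the gas phase was 8.6 kcal/mol too low.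

Then C10 again, with N3-C10 and C10-C2: 100% into the stretch of the path in which the bonds change, the electronic energy at B3LYP-D3(BJ)/def2-SVP in the gas phase stands at 36.6 kcal/mol above the minimum at the reactant end of the path; N3-C10 is 2.54 Å long (bond order 0.09), C10-C2 is 2.83 Å long (0.03).

The point at 100% of that stretch is not the path's end: its energy stands 4.5 kcal/mol above the minimum at the product end of the path. The step comes out with a 32.1 kcal/mol reaction energy in electronic energy between the minima at the two ends of the path at B3LYP-D3(BJ)/def2-SVP in the gas phase. This step's reaction energy is better taken from ωB97M-V/def2-TZVP, which on the same geometries gives +24.0 kcal/mol.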